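Which bonds change in this step, and what sits on the atoms that carry them?

Start with the drawing, `CC(=O)[C:9](/[CH:7]=[N:8]/C)=[CH:3]/[O:1][C:4](C)=O>>CC(=O)/[C:9](=[CH:7]/[N:8](C)[C:4](C)=O)[CH:3]=[O:1]`, and with the groups at its reacting atoms: O1 carries the acetyl group whose carbonyl carbon is C4, and N8 carries a methyl group. The step drawn here, read from left to right, is a 1,5-shift of an acyl group from oxygen to nitrogen. On the left stands an open chain, an imine and an enol ester in one molecule. N8 is joined by its double bond to C7, which bears one hydrogen and is bonded to C9. C9 bears an acetyl group of its own and is double-bonded to C3. C3 bears one hydrogen and O1, and O1 is the ester oxygen, bonded to C4, which bears a methyl group and a carbonyl oxygen. On the right stands an open chain again, an aldehyde and an amide in one molecule. C3 and O1 now make up a formyl group on C9, and N8 is an amide nitrogen, bonded to C7, C4 and its methyl group. The new bond is N8-C4, and O1-C4 is lost: C4 passes from O1 to N8. Along the chain, C3-O1 rises to a double bond, C9-C3 drops to a single bond, C7-C9 rises to a double bond, and N8-C7 drops to a single bond.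

The two levels differ in how the energy is computed, not in the structures: the geometries are those of B3LYP-D3(BJ)/def2-SVP; a reaction energy is the difference between the reactant and the product, each at its lowest located minimum; the energies are electronic, in the gas phase. The reaction energy of this step is -10.9 kcal/mol at B3LYP-D3(BJ)/def2-SVP, -8.0 kcal/mol at ωB97M-V/def2-TZVP: the reaction energy shifts by +2.9 kcal/mol. In this class, with 156 steps counted, shifts run from +0.7 kcal/mol to +3.4 kcal/mol in eight cases of ten, with a median of +2.6 kcal/mol; this step is among those counted and lies inside that span. On a further step of the class, the class's rule gives that step's reaction energy at ωB97M-V/def2-TZVP as the one at B3LYP-D3(BJ)/def2-SVP plus 2.6 kcal/mol, give or take 1.9 kcal/mol, as far as that span reaches from the median; that margin is on the change of level alone. Worked on this step, -10.9 kcal/mol plus 2.6 kcal/mol makes -8.3 kcal/mol, where ωB97M-V/def2-TZVP gives -8.0 kcal/mol; the two values lie 0.3 kcal/mol apart, inside the margin.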